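The bonds to make in `C=CC[N:3]=[N+:9]=[N-:5].CN(C)[C:8]#[C:2]C>>C=CC[n:3]1[n:9][n:5][c:8](N(C)C)[c:2]1C` are N3-C2 and N5-C8. As drawn, from left to right, this step is a 1,3-dipolar cycloaddition of an azide to an alkyne. Nothing is drawn as cut outright. The azide is an allyl azide: N3 carries the allyl group through its methylene end, N9 is the central nitrogen with the formal plus charge, and N5 is the end nitrogen with the formal minus charge. N3-N9 and N9-N5 are both drawn as double bonds. The alkyne has its triple bond between C2 and C8, with a methyl group on C2 and a dimethylamino group on C8, the amine nitrogen bonded straight to that alkyne carbon. The partners are joined so that the nitrogen bearing the allyl group meets the carbon bearing the methyl group, and the bare end nitrogen meets the carbon bearing the dimethylamino group. What is new in the product is a five-membered ring of N3, N9, N5, C8 and C2, neutral as drawn. Geometries from B3LYP-D3(BJ)/def2-SVP; on them electronic energies in the gas phase, barriers from the complex of the two partners. From B3LYP-D3(BJ)/def2-SVP to ωB97M-V/def2-TZVP this step's barrier goes from 23.4 kcal/mol to 27.7 kcal/mol: by +4.3 kcal/mol. The moves of 93 steps computed alike in its class have the median +3.9 kcal/mol; eight of ten are found in the span from +3.0 kcal/mol to +5.0 kcal/mol: this step lies inside that span. What carries over to a next step computed alike is the barrier at B3LYP-D3(BJ)/def2-SVP plus the class's median, with an allowance of 1.1 kcal/mol, as an estimate of the barrier at ωB97M-V/def2-TZVP: for eight of ten or more of the counted steps the allowance was enough. With no median added, this step's two barriers, 23.4 kcal/mol and 27.7 kcal/mol, are 4.3 kcal/mol apart; after the median is added the sum, 27.3 kcal/mol, stands 0.4 kcal/mol away, within the allowance. The 93 steps counted include this step.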